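Student: What exactly happens to this ring, and what barrier does the step have?

Tutor: Look at the drawing, `CC(C)O[C:5]1=[C:8](C(F)(F)F)[CH2:6][N:3]=[N:4][CH2:2]1>>CC(C)O[C:5]([C:8](C(F)(F)F)=[CH2:6])=[CH2:2].[N:3]#[N:4]`, and at what sits on the ring carbons: C5 bears an isopropoxy group through its oxygen, and C8 bears a trifluoromethyl group. The step drawn here, read from left to right, is a retro-Diels-Alder loss of dinitrogen from a 3,6-dihydropyridazine to a diene.

The reactant is a six-membered ring of four carbons and two nitrogens. Walking round it, you meet C5, C8, C6, N3, N4 and C2, and then you are back at C5. C5 and C8 share the ring's carbon-carbon double bond, and neither of them carries a hydrogen. C6 and C2 are methylene carbons: C6 stands between C8 and N3, and C2 stands between C5 and N4. The two methylene groups therefore have different neighbours, one beside the carbon with the trifluoromethyl group and the other beside the carbon with the isopropoxy group. N3 and N4 share a double bond, and each nitrogen has one carbon neighbour in the ring.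

Two bonds break, C6-N3 and C2-N4, one on each nitrogen. No new pair of atoms is joined: every other change lies between atoms that are already bonded. C6-C8 rises to a double bond, C5-C2 rises to a double bond, and C8-C5 drops to a single bond. N4-N3 becomes the triple bond of dinitrogen, which stands apart as its own molecule. The ring is gone, and what remains is an open chain of four carbons with a methylene group at each end.

Electronic energies in the gas phase, barriers from the reactant at its lowest located minimum; both levels on geometries from B3LYP-D3(BJ)/def2-SVP. At M06-2X/def2-TZVP this step's barrier is 12.1 kcal/mol, at ωB97M-V/def2-TZVP 13.1 kcal/mol: a move by +1.0 kcal/mol. The 326 steps of its class computed alike show +1.1 kcal/mol in the median for that change, eight of ten between +0.9 kcal/mol and +1.5 kcal/mol: this step lies inside that span. In eight of ten or more of these steps the class's median, added to the barrier at M06-2X/def2-TZVP, gave the barrier at ωB97M-V/def2-TZVP to within 0.4 kcal/mol: on a next step of the class computed alike allow for that much. For this step too the sum came within the allowance: 13.2 kcal/mol, 0.1 kcal/mol from its barrier at ωB97M-V/def2-TZVP.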